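In the reactant `c1(O)c(Cc2cc(c([c:4]c2OC[CH:3]=[CH2:1])COC)O)cc(O)c(c1)Cc1c(O)ccc(c1)O`, the radical centre C4 is a ring carbon between two substituted ring carbons. One of these bears a methoxymethyl group, and the other bears the ether oxygen of the allyl group. That oxygen is joined through a methylene group to C3, the inner carbon of the alkene, and C1 is its terminal carbon. The product is `c1cc(O)c(cc1O)Cc1c(O)cc(c(O)c1)Cc1c2[c:4]([C@H:3](CO2)[CH2:1])c(COC)c(c1)O`, and it is drawn with the unpaired electron on C1. In kind, the step is a closure of a five-membered ring by an aryl radical on an allyl group. The bond C3-C4 forms, and C1-C3 turns into a single bond.

The forecaster reasoned that the aryl radical would be very reactive, because its unpaired electron would sit in a high-energy in-plane orbital. It expected a strongly exothermic step, because a strong carbon-carbon sigma bond would replace only a weaker pi bond. Such a step should have an early transition state and an easy climb. The forecaster judged that the short tether and the rotation of the allyl group would add a small cost. The forming C3-C4 bond should be long in an early transition state.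

The alkene shows a C1-C3 distance of 1.32 Å at the path's reactant end. How far apart do C3 and C4 stand at the transition state? The computation finds a C3-C4 length of 2.31 Å at the transition state, next to C1-C3 measuring 1.34 Å at the saddle. The forecast of 2.30 Å for C3-C4 came out 0.01 Å too short. The closed ring has C3-C4 measuring 1.53 Å at the path's end, along with C1-C3 at 1.48 Å at the product end.

How high is the climb? Counting starts at the starting minimum, in gas-phase electronic energy. The origin of the energies and coordinates is OrbMol v2, which is a neural network potential. For this step the calculation arrives at a barrier that comes to 2.5 kcal/mol. The blind forecast of 5.0 kcal/mol for the barrier turned out 2.5 kcal/mol too high. The ring closure comes with a reaction energy that comes to -33.7 kcal/mol from start to end of the path. A single initial conformer stands behind the barrier. The potential imitates ωB97M-V with def2-TZVPD.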